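`C[Si:4](C)(C)[N:3](c1cccc(C#N)c1)[CH:8]=[O:7]`

In the reactant N3 carries three groups: the trimethylsilyl group through Si4, the formyl carbon C8, and a six-membered aromatic ring with a cyano group meta to the nitrogen. C8 bears one hydrogen and is doubly bonded to O7, and Si4 bears three methyl groups besides N3. The step as drawn is `C[Si:4](C)(C)[N:3](c1cccc(C#N)c1)[CH:8]=[O:7]>>C[Si:4](C)(C)[O:7]/[CH:8]=[N:3]/c1cccc(C#N)c1`. As drawn, from left to right, this step is a 1,3-shift of a silyl group from nitrogen to oxygen. The reactant is a formamide, and its nitrogen bears no hydrogen. The reacting atoms lie along a chain in the order Si4, N3, C8, O7, and the two ends of that chain, Si4 and O7, share no bond in the reactant. All the changes lie among these four atoms. Si4-N3 breaks, and N3 is left bearing C8 and the aromatic ring. Si4-O7 forms as the new bond, and O7 now bears the trimethylsilyl group. N3-C8 rises to a double bond. C8-O7 drops to a single bond. C8 keeps its hydrogen and now stands between O7 and N3, and the product is a silyl formimidate. Away from the reacting atoms the drawn connections stay in place: the three methyl groups remain on Si4, the aromatic ring remains on N3, and the cyano group remains at its ring position with its triple bond. Reactant and product are isomers, with one molecule on each side of the arrow. Barriers from the reactant at its lowest located minimum, in electronic energy, in the gas phase, on geometries optimised at B3LYP-D3(BJ)/def2-SVP. +1.3 kcal/mol: by so much this step's barrier moves from B3LYP/def2-SVP, 18.7 kcal/mol, to B3LYP-D3(BJ)/def2-SVP, 20.0 kcal/mol. Eight of ten of the 77 steps of its class computed alike show a move between +0.5 kcal/mol and +1.5 kcal/mol, with a median of +1.0 kcal/mol: this step lies inside that span. The barrier at B3LYP/def2-SVP with the class's median added came within 0.5 kcal/mol of the barrier at B3LYP-D3(BJ)/def2-SVP in eight of ten or more of these steps: allow for as much on a next step of the class. This step's own sum, 19.7 kcal/mol, misses its barrier at B3LYP-D3(BJ)/def2-SVP by 0.3 kcal/mol: within the allowance.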